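`Fc1c(F)c(F)c([C:8]#[N+:1][S-:6])c(F)c1F.CS[C:2]#[C:4]C`

Two bonds have to be made, C8-C2 and S6-C4, and you can find both pairs of atoms in the reaction as drawn: `Fc1c(F)c(F)c([C:8]#[N+:1][S-:6])c(F)c1F.CS[C:2]#[C:4]C>>CS[c:2]1[c:8](-c2c(F)c(F)c(F)c(F)c2F)[n:1][s:6][c:4]1C`. As drawn, from left to right, this step is a 1,3-dipolar cycloaddition of a nitrile sulfide to an alkyne. Take the left-hand molecule, `Fc1c(F)c(F)c([C:8]#[N+:1][S-:6])c(F)c1F`. What do you see in it? A chain of three atoms, C8, N1 and S6: C8 is triple-bonded to N1, N1 bears the formal positive charge, and S6, at the end of the chain, bears the formal negative charge. C8 carries the one substituent of this molecule, a benzene ring with fluorine on each of its five other ring carbons, the pentafluorophenyl group. Now the partner, `CS[C:2]#[C:4]C`. Here you have a carbon-carbon triple bond, C2-C4, with a different group on each end: C2 bears a methylthio group through its sulfur, and C4 bears a methyl group. Which end of the alkyne meets which end of the chain? Read it off the labels: C2 bonds to C8, and C4 bonds to S6. And what has to be broken? As drawn, you will find no bond that is lost outright: every atom keeps the neighbours it started with. The two triple bonds, C8-N1 and C2-C4, each stay as a bond of the new ring, drawn there as triple bonds no longer. What does the product, `CS[c:2]1[c:8](-c2c(F)c(F)c(F)c(F)c2F)[n:1][s:6][c:4]1C`, show that is new? A five-membered ring of C2, C8, N1, S6 and C4. C8 keeps the pentafluorophenyl group, C2 the methylthio group and C4 the methyl group, while N1 and S6 stand in the ring with their formal charges gone.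

The geometries come from B3LYP-D3(BJ)/def2-SVP; the barriers, electronic energies in the gas phase, count from the separated molecules. The barrier of this step: 11.9 kcal/mol at M06-2X/def2-TZVP; 9.1 kcal/mol at ωB97M-V/def2-TZVP; the move, -2.8 kcal/mol. The class's own record, 298 steps computed alike: a median move of -1.8 kcal/mol, eight of ten from -2.5 kcal/mol to -1.2 kcal/mol: this step lies under the lower end of that span. For a next step of this class computed alike: add the class's median to the barrier at M06-2X/def2-TZVP and allow for 0.7 kcal/mol: so near the sum came to the barrier at ωB97M-V/def2-TZVP in eight of ten or more of these steps. On this step itself 11.9 kcal/mol with the median added gives 10.1 kcal/mol, 1.0 kcal/mol from the 9.1 kcal/mol at ωB97M-V/def2-TZVP: outside that allowance.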